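Which atoms part company in this step, and what does each molecule on the two sides look like?

Begin with the groups that sit on the reacting atoms in the step as drawn: `C[C@:8]1(c2ccccn2)[CH2:9][O:6][C:4]1=O>>C[C:8](c1ccccn1)=[C:4]=O.[CH2:9]=[O:6]`.

The step drawn here, read from left to right, is a [2+2] cycloreversion of a beta-lactone to a ketene and a carbonyl compound.

On the left stands one molecule, `C[C@:8]1(c2ccccn2)[CH2:9][O:6][C:4]1=O`, built around a four-membered ring of three carbons and one oxygen. C8 carries a methyl group and a pyridine ring, which is joined to it through the ring carbon next to the nitrogen, and C8 is drawn as a stereocentre. C9 is a methylene carbon with two hydrogens. C4 carries the carbonyl oxygen, and O6 is the ring oxygen between C4 and C9.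

On the right stand two molecules. The ketene `C[C:8](=[C:4]=O)c1ccccn1` has C4 as its central carbon, between C8 and the carbonyl oxygen. The second molecule is formaldehyde, `[CH2:9]=[O:6]`, made of C9 and O6. C8 and C4 belong to the first product, C9 and O6 to the second.

C8-C9 breaks, and O6-C4 breaks. No pair of atoms that stands apart on the left is newly joined on the right. C8-C4 rises to a double bond. C9-O6 rises to a double bond.

The comparison is of electronic energies in the gas phase; each reaction energy is taken between the separate, relaxed molecules of the two sides; both levels are run on one set of geometries, from B3LYP-D3(BJ)/def2-SVP.

For this step the calculation gives a reaction energy of 34.4 kcal/mol at M06-2X/def2-TZVP and of 36.4 kcal/mol at ωB97M-V/def2-TZVP; that is a shift of +2.0 kcal/mol.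

Within the class, over 167 counted steps, the same change of level shifts the reaction energy by +1.6 kcal/mol in the median, by +1.0 kcal/mol to +2.1 kcal/mol in eight of ten; this step, one of those counted, lies inside that span.

On a further step of the class, add 1.6 kcal/mol to the value at M06-2X/def2-TZVP, and the result estimates its reaction energy at ωB97M-V/def2-TZVP, with a margin of 0.6 kcal/mol, as far as that span reaches from the median; what the margin covers is the shift's spread among the counted steps, not the error of either level.

Applied to this step, the rule turns 34.4 kcal/mol into 36.0 kcal/mol (plus 1.6 kcal/mol), where ωB97M-V/def2-TZVP gives 36.4 kcal/mol; 0.4 kcal/mol apart, inside the margin.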